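Groups at the reacting atoms, straight from the drawing: `Clc1ccccc1[C:3]1=[CH:6][CH2:7][CH:5]=[CH:1][CH2:9]1>>Clc1ccccc1-[c:3]1[cH:6][cH:7][cH:5][cH:1][cH:9]1.[H][H]`. As drawn, from left to right, this step is a loss of dihydrogen from a cyclohexa-1,4-diene to an arene. The reactant `Clc1ccccc1[C:3]1=[CH:6][CH2:7][CH:5]=[CH:1][CH2:9]1` is a six-membered ring with two methylene carbons, C7 and C9, and two ring atoms lie between them on either side. H7 sits on C7 and H9 on C9, next to the other hydrogen of each methylene carbon. The neighbours of C7 are C6 and C5, each a doubly bonded ring carbon with one hydrogen. C9 has two doubly bonded neighbours as well: C1, with one hydrogen, and C3, which carries a chlorophenyl group, its chlorine on the carbon next to the point of attachment. H7-C7 and C9-H9 break, and the new bond is H7-H9, which gives `[H][H]`. The drawn double bonds C6-C3 and C1-C5 become bonds of the arene ring. C7-C6, C7-C5, C3-C9 and C9-C1, single in the reactant, gain double-bond character. The other product is `Clc1ccccc1-[c:3]1[cH:6][cH:7][cH:5][cH:1][cH:9]1`, where C3 joins the new arene ring to the chlorophenyl ring. A solvent model enters by single points alone, on the geometries optimised in the gas phase; as its zero a barrier has the reactant at its lowest located minimum; every barrier here is an electronic energy at B3LYP-D3(BJ)/def2-SVP. The barrier of this step is 46.7 kcal/mol in the gas phase, 46.2 kcal/mol in a conductor-like polarizable continuum model of acetonitrile, a shift of -0.5 kcal/mol with the change of medium. Among the steps counted for the class, 117 in all, the shifts centre on a median of -0.3 kcal/mol, with eight of ten inside -0.5 kcal/mol to -0.1 kcal/mol; this step is one of the counted; it lies at the lower edge of that span. If a further step of this class is in question, take 0.3 kcal/mol off its barrier in the gas phase to estimate the one in the conductor-like model of acetonitrile; that estimate has a margin of 0.2 kcal/mol, the span's greatest distance from the median; the margin is on the shift alone, not on how true the continuum model is; the margin of this class is larger than half of its median shift (0.2 kcal/mol against 0.3 kcal/mol): in eight of ten counted steps the barrier shifts the same way, by -0.5 kcal/mol at one end and -0.1 kcal/mol at the other. For the step at hand, 46.7 kcal/mol less 0.3 kcal/mol gives 46.4 kcal/mol, while the conductor-like model of acetonitrile gives 46.2 kcal/mol, and that leaves 0.2 kcal/mol, inside the margin; without the 0.3 kcal/mol of the rule the gap is 0.5 kcal/mol.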